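`C[O:3][C:8][CH2:1]C(F)(F)F`

In the structure on the left, C8 is a carbon with only two neighbours: O3 of a methoxy group, and C1. C1 carries a trifluoromethyl group and two hydrogens, one of which is H1. The step as drawn is `C[O:3][C:8][CH2:1]C(F)(F)F>>C[O:3]/[CH:8]=[CH:1]/C(F)(F)F`. As drawn, from left to right, this step is a 1,2-shift of hydrogen in a singlet carbene.

Setting the two sides against each other shows what has to change. H1 must leave C1 and bind to C8, so the H1-C8 bond forms and the H1-C1 bond breaks, in the same step. C1-C8 rises to a double bond in the drawn product. O3 stays on C8 and the trifluoromethyl group stays on C1, while C1 keeps its other hydrogen. Several questions remain open from the drawing alone. How long are the two bonds to the moving hydrogen at the transition state, and how far has each come? Where does that point lie between the two ends? How does charge shift among the three atoms involved? What does the passage cost, and where does the step end?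

The hydrogen sets out with H1-C1 at 1.11 Å at the reactant end of the path. The optimised saddle point shows 1.32 Å for H1-C8 and 1.34 Å for H1-C1 at the transition state, and the drawn product ends with H1-C8 at 1.09 Å at the product end of the path.

For the question of progress, a convention is needed: bond orders are Wiberg bond orders in the IAO basis and charges are IAO charges, at B3LYP-D3(BJ)/def2-SVP. The saddle point carries H1-C8 with a bond order of 0.45 at the transition state and H1-C1 with a bond order of 0.44. H1-C8 has covered 48% of the way to its product bond order, and H1-C1 has covered 51% of the way to its product bond order. On average the two forming and breaking bonds stand at 50% of their change in bond order, and the transition state is central. And the heavy-atom bonds around C8? The same structure has C1-C8 with a bond order of 1.43 at the transition state and O3-C8 with a bond order of 1.24. The path runs in one stage.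

What motion carries the structure across the saddle? The calculation has a single imaginary frequency of 1473i cm-1. H1-C8 makes up 38% of the stretching of the two forming and breaking bonds in the imaginary mode, and H1-C1 makes up 62% of the stretching of the two forming and breaking bonds in the imaginary mode.

Charge can be followed atom by atom. For the moving hydrogen, the path sets a charge of 0.15 e on H1 at the reactant end of the path against a charge of 0.24 e on H1 at the transition state. For C1 the pair is a charge of -0.33 e on C1 at the reactant end of the path and a charge of -0.25 e on C1 at the transition state. For C8 the pair is a charge of 0.01 e on C8 at the reactant end of the path and a charge of -0.06 e on C8 at the transition state.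

The cost comes next, and its terms need stating: unless something else is named, an energy here is a free energy (low modes after Grimme, 1 atm) at ωB97M-V/def2-TZVP on geometries from B3LYP-D3(BJ)/def2-SVP in the gas phase, and a barrier is counted from the reactant at its lowest located minimum. The calculation gives a barrier in free energy (low modes after Grimme, 1 atm) above the reactant at its lowest located minimum at ωB97M-V/def2-TZVP//B3LYP-D3(BJ)/def2-SVP in the gas phase that comes to 24.9 kcal/mol. And where does the step end? The two sides are separated by a reaction energy of -46.5 kcal/mol in free energy (low modes after Grimme, 1 atm) between the separate, relaxed molecules of the two sides at ωB97M-V/def2-TZVP//B3LYP-D3(BJ)/def2-SVP in the gas phase.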